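`O=[C:2]=[CH:3]Cl.FC(F)(F)[CH:4]=[O:5]`

Left-hand molecule: a ketene with one chlorine and one hydrogen on its terminal carbon C3, next to the central carbon C2, which carries only C3 and the carbonyl oxygen. Right-hand molecule: an aldehyde whose carbon C4 bears one hydrogen and a trifluoromethyl group, with O5 as its carbonyl oxygen. So chlorine sits on one of the carbons that react, the trifluoromethyl group sits on the other, and C2 has no substituent beyond its oxygen. The reaction as drawn: `O=[C:2]=[CH:3]Cl.FC(F)(F)[CH:4]=[O:5]>>O=[C:2]1[C@H:3](Cl)[C@@H:4](C(F)(F)F)[O:5]1`.

Now go through the drawing atom by atom. C3 has three neighbours in the ketene and four in the product, the new one being C4, so C3-C4 is a new bond. C4 also goes from three neighbours to four. C2 goes from two neighbours to three, the new one being O5, and O5 goes from one neighbour to two, so C2-O5 closes the ring. That makes two bonds that form. The carbon-carbon double bond of the ketene and the carbon-oxygen double bond of the aldehyde both end up single in the drawing.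

The product ring has four atoms: three carbons and one oxygen. Its carbonyl carbon lies between the ring oxygen and the chlorine-bearing carbon. The chlorine-bearing carbon and the trifluoromethyl-bearing carbon are neighbours in the ring, each has one hydrogen, and both are drawn as stereocentres.

How high is the barrier to making this ring?

No structure was relaxed in a solvent: each number there rests on single points at the gas-phase geometries and is set against the gas phase; energies are electronic, at B3LYP-D3(BJ)/def2-SVP, the barrier counted from the complex of the two partners; 0.5 kcal/mol or less counts as about the same. For this ring-forming step, the calculation finds a barrier of 17.0 kcal/mol in the gas phase. Acetonitrile raises the barrier by 0.6 kcal/mol in the conductor-like model and lowers it by 0.1 kcal/mol in SMD: the second counts as about the same as in the gas phase. C3 keeps its chlorine in the product, and C4 keeps its trifluoromethyl group. Toluene raises the barrier by 0.4 kcal/mol in the conductor-like model and lowers it by 0.3 kcal/mol in SMD: both count as about the same as in the gas phase. Acetonitrile and toluene leave the barrier about where the other does, 0.2 kcal/mol apart, both in the conductor-like model. By charge is meant the IAO charge. The labelled atoms are C2, the central ketene carbon; C3, the chlorine-bearing ketene carbon; C4, the aldehyde carbon; and O5, the aldehyde oxygen: C3-C4 and C2-O5 form at them, C3-C2 drops to a single bond, and C4-O5 drops to a single bond. Signs aside, the labelled atoms bear about as much charge at the transition state as at the reactant end of the path. Of every 100 steps computed alike whose labelled atoms bear about as much charge, signs aside, at the transition state, acetonitrile in the conductor-like model lowers the barrier in 48, leaves it about the same in 35 and raises it in 17: this step is one of the 17 with the higher barrier; in SMD acetonitrile leaves this step's barrier about the same.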